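`O=[C:2]=[C:4](F)F.CCOC[C:7]#[CH:3]`

Two fluorine atoms sit on C4 and an oxygen atom on its neighbour C2, while across the triple bond C3 carries one hydrogen and C7 an ethoxymethyl group: `O=[C:2]=[C:4](F)F.CCOC[C:7]#[CH:3]>>CCOC[C:7]1=[CH:3][C:2](=O)[C:4]1(F)F`. The step drawn here, read from left to right, is a [2+2] cycloaddition of a ketene with an alkyne to a cyclobutenone. Partner A is `O=[C:2]=[C:4](F)F`, which bears C2 and C4, and partner B is `[CH:3]#[C:7]COCC`, which bears C3 and C7. Two bonds form, C4-C7 and C2-C3. C4-C2 drops to a single bond, and C3-C7 drops to a double bond. The new ring in the product holds four carbon atoms. Do the two new bonds form in step, and if one comes ahead, which one? Which partner gives electrons to the other, and what does each pay in distortion?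

How long are the new bonds at the transition state? The saddle point, which has a single imaginary frequency of 336i cm-1, shows 2.82 Å for C4-C7 and 1.96 Å for C2-C3 at the transition state. Bond orders are Wiberg bond orders in the IAO basis and charges are IAO charges, at B3LYP-D3(BJ)/def2-SVP. How far has each bond come in these terms? The optimised structure has a C4-C7 bond order of 0.07 at the transition state and a C2-C3 bond order of 0.36. C4-C7 has made 7% of its change in bond order, and C2-C3 has made 34% of its change in bond order. On average the two forming bonds stand at 21% of their change in bond order, and this is an early transition state. And what of the sequence along the path? Along the path C2-C3 changes before C4-C7, and of the stretching of the two forming bonds in the imaginary mode, C2-C3 makes up 96%. The path runs in two stages through a single transition state, with no minimum between them.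

The next matter is the direction of electron flow. Which orbital pair lies closer? The gap from the HOMO of partner B to the LUMO of partner A at B3LYP-D3(BJ)/def2-SVP, 4.5 eV, is smaller than the gap from the HOMO of partner A to the LUMO of partner B at B3LYP-D3(BJ)/def2-SVP, 7.2 eV. At the two ends of C2-C3, partner A has C2 with a charge of 0.34 e at the reactant end of the path and C2 with a charge of 0.26 e at the transition state. Partner B has C3 with a charge of -0.23 e at the reactant end of the path and C3 with a charge of -0.17 e at the transition state.

Energies are given in free energy (harmonic, 1 atm) at M06-2X/def2-TZVP//B3LYP-D3(BJ)/def2-SVP in the gas phase and a barrier is counted from the separated molecules, unless something else is named. Now the cost of bending: the electronic distortion energy of partner A at B3LYP-D3(BJ)/def2-SVP in the gas phase, 13.9 kcal/mol, is larger than that of partner B, 3.9 kcal/mol. Opposite this cost stands an electronic interaction energy of -16.5 kcal/mol between the two distorted partners at the transition state at B3LYP-D3(BJ)/def2-SVP in the gas phase. How high is the climb? The calculation gives a barrier that comes to 19.1 kcal/mol above the separated molecules, in free energy (harmonic, 1 atm) at M06-2X/def2-TZVP//B3LYP-D3(BJ)/def2-SVP in the gas phase. Where does the step end? It ends with a reaction energy of -54.1 kcal/mol between the separate, relaxed molecules of the two sides, in free energy (harmonic, 1 atm) at M06-2X/def2-TZVP//B3LYP-D3(BJ)/def2-SVP in the gas phase.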